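`C/[CH:3]=[CH:4]\[N:5](C)[C:6](N)=O`

C6-C3 forms in `C/[CH:3]=[CH:4]\[N:5](C)[C:6](N)=O>>C[CH:3]([C:6](N)=O)/[CH:4]=[N:5]/C`. N5-C6 breaks in the same step. A class means here the same pattern of bonds that form, break or change their order, between the same elements; its members are steps of two public data sets, computed anew.

The starting material is a urea. C6 is its carbonyl carbon, and it carries the oxygen, an amino group and N5. N5 is the other urea nitrogen and has no hydrogen: its three bonds go to C6, to a methyl group and to C4. C4 is one end of the carbon-carbon double bond C4-C3 and carries one hydrogen besides N5. C3, the other end, carries one hydrogen and a methyl group. The chain on N5 is therefore a propenyl group, attached through its end carbon. As drawn, the methyl group on C3 and N5 stand on the same side of that double bond.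

The step is a rearrangement of one molecule, with the same atoms on both sides. The urea is cut at N5-C6, and C6 takes up its new bond at C3, the end of the double bond that is not attached to N5. The oxygen and the amino group stay on C6 throughout. In the same step C4-C3 drops to a single bond and N5-C4 rises to a double bond. At the saddle point the reacting atoms C3, C4, N5 and C6 form a ring of four atoms.

The product is an imine that also holds a primary amide: C3 now bears the amide carbon C6 beside its methyl group and hydrogen, and C4 keeps its hydrogen and is doubly bonded to N5, which keeps its methyl group. As drawn, that methyl group on N5 and C3 stand on opposite sides of the new carbon-nitrogen double bond.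

Electronic energies in the gas phase, barriers from the minimum at the reactant end of the path; both levels on geometries from B3LYP-D3(BJ)/def2-SVP. From M06-2X/def2-TZVP to ωB97M-V/def2-TZVP this step's barrier goes from 67.2 kcal/mol to 65.5 kcal/mol: by -1.7 kcal/mol. For that change the class's median is -1.6 kcal/mol over 196 steps computed alike; eight of ten lie between -2.2 kcal/mol and 0.0 kcal/mol; this step lies inside that span. A next step of this class computed alike: its barrier at M06-2X/def2-TZVP plus the class's median, give or take 1.6 kcal/mol, is what to expect at ωB97M-V/def2-TZVP: it held in eight of ten or more of these steps. For this step the sum is 65.6 kcal/mol and the barrier at ωB97M-V/def2-TZVP 65.5 kcal/mol: 0.1 kcal/mol apart, within the allowance; with nothing added the two barriers lie 1.7 kcal/mol apart; this step is itself among the 196 steps counted.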